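Study notes, two reactions one group apart. The 1,3-dioxolan-2-yl member: `C[C:1](C)=[CH:10]C1OCCO1.C[C:4](=[O:8])[O:3][OH:5]>>C[C:1]1(C)[C@@H:10](C2OCCO2)[O:5]1.C[C:4]([OH:8])=[O:3]`. The bromo member: `C[C:1](C)=[CH:10]Br.C[C:4](=[O:8])[O:3][OH:5]>>C[C:1]1(C)[C@@H:10](Br)[O:5]1.C[C:4]([OH:8])=[O:3]`. Taken from left to right as drawn, the one reaction is an epoxidation of an alkene by a peracid (the Prilezhaev reaction) and so is the other.

Same in both: the peracid on the left-hand side and the carboxylic acid on the right-hand side, with the same atom labels. Beside the peracid stands an alkene, C1 doubly bonded to C10, with two methyl groups on C1. Beside the acid stands an epoxide, a three-membered ring of two carbons and one oxygen. Bonds the right-hand side has and the left-hand side lacks: C1-O5, C10-O5 and H5-O8. Gone: O5-H5 and O5-O3. C1-C10 drops to a single bond. O3-C4 rises to a double bond, and C4-O8 drops to a single bond. The one changed group: a 1,3-dioxolan-2-yl group in the one member, a bromine atom in the other. On both sides of each reaction it sits directly on C10, an atom whose bonds change, and next to C1. In the bromo member, the bromine atom itself is bonded to C10. The 1,3-dioxolan-2-yl group is a five-membered ring with two oxygens. Its ring carbon between those oxygens is bonded to C10, which puts each ring oxygen two bonds from C10.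

Neither the kind of energy nor the level changes: each number is an electronic reaction energy at B3LYP-D3(BJ)/def2-SVP; reaction energies are ranked with their signs, the more negative being the lower, and not ranked at 1.0 kcal/mol or less apart; either member's reaction energy is a difference between the separate, relaxed molecules of the two sides: right-hand side less left-hand side; the structures of reactants and products were optimised once, in the gas phase, and both media use them. In the gas phase the reaction energy of the 1,3-dioxolan-2-yl member is -52.4 kcal/mol and that of the bromo member -50.3 kcal/mol; the 1,3-dioxolan-2-yl member's reaction energy is the lower of the two, by 2.1 kcal/mol. In a conductor-like polarizable continuum model of toluene the 1,3-dioxolan-2-yl member shows a reaction energy of -52.8 kcal/mol, the bromo member one of -51.6 kcal/mol; the two differ by 1.2 kcal/mol, with the 1,3-dioxolan-2-yl member the lower. Run the bromo member's reaction forwards and the 1,3-dioxolan-2-yl member's backwards, on paper: the energy of that exchange is the bromo member's reaction energy less the 1,3-dioxolan-2-yl member's. From the gas phase to the conductor-like model of toluene, -0.4 kcal/mol is the shift of the 1,3-dioxolan-2-yl member's reaction energy and -1.3 kcal/mol that of the bromo member's; that takes the difference from +2.1 kcal/mol to +1.2 kcal/mol: a change of 0.9 kcal/mol. For this class the count runs over 570 pairs, which draw on 412 reactions: signs aside, the median is 1.5 kcal/mol for a reaction energy's shift and 0.2 kcal/mol for a difference's change, and 0.5 kcal/mol bounds the change in eight pairs out of ten; a lower member is named in the gas phase in 314 pairs; in the conductor-like model of toluene that member stays lower in 302, gives way in none, and the call is too close in 12; this pair is part of that count. If the pair is a new one of this class, take the difference as it stands in the gas phase and use that value in the conductor-like model of toluene: eight pairs out of ten stay within 0.5 kcal/mol; of the 314 ranked pairs the ranking survives in 302; one reaction energy alone shifts by 1.5 kcal/mol in the median, at least double the 0.2 kcal/mol of a difference; agreement between the two settings is counted; the accuracy of the continuum model is a separate matter. Carried over unchanged, this pair's difference would be off by 0.9 kcal/mol, outside the 0.5 kcal/mol allowed; the 1,3-dioxolan-2-yl member stays the lower member, in the gas phase and in the conductor-like model of toluene.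

How often such an estimate holds was counted on some computed cases of the class; for further cases it may hold less often.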